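`CN([C@H]1CCOc2ccccc21)[C@H]1C[C:3](=[O:4])c2ccccc21.[RuH:5]<-1<-2<-3<-4<-5<-6(<-[cH]7[c]1([cH]5[c]4([cH]2[c]73C)C)C)[N](CC[NH2:1]6)S(=O)(c1ccc(cc1)C)=O`

Next to Ru5 sit the hydride H5, the nitrogen N1 carrying H1, a second nitrogen and a ring ligand. Here is the step: `CN([C@H]1CCOc2ccccc21)[C@H]1C[C:3](=[O:4])c2ccccc21.[RuH:5]<-1<-2<-3<-4<-5<-6(<-[cH]7[c]1([cH]5[c]4([cH]2[c]73C)C)C)[N](CC[NH2:1]6)S(=O)(c1ccc(cc1)C)=O>>CN([C@H]1CCOc2ccccc21)[C@H]1C[C@H:3]([OH:4])c2ccccc21.[Ru:5]<-1<-2<-3<-4<-56([NH:1]CC[N]6S(c6ccc(C)cc6)(=O)=O)<-[c]6([cH]1[c]5(C)[cH]2[c]4([cH]36)C)C`. Arrows in the drawing mark atoms through which ligands lend electrons to the metal, and neighbouring carbons with arrows are held side-on as one unit. What does Ru5 hold before the step? In the starting complex Ru5 carries mesitylene and a tosylated ethylenediamine. Its partner is a ketone: C3 carries O4 and sits in a five-membered ring fused to a benzene ring, and that five-membered ring also bears an amine with a methyl group and a chroman group. What happens here is the reduction of a carbonyl group by a ruthenium hydride and the amine bound beside it. As drawn, C3-H5 and O4-H1 form, and Ru5-H5 and N1-H1 break. Both energies and geometries are those of OrbMol v2, which is a neural network potential. At the start and at the end the two drawn molecules lie together as one complex.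

The forecaster had the drawing, the kind of step, the method and a note on the starting form, and no number. The forecaster judged the hydride strongly hydridic, because the electron-rich ring ligand and the sulfonamide nitrogen both push density onto the metal. It reasoned that coordination acidifies the proton on N1 and holds it near O4, which made the start a hydrogen-bonded complex. It expected a concerted but uneven passage, with H5 reaching C3 first and H1 following late along the strengthening hydrogen bond as O4 gained charge. It also expected a favourable contact between a carbon-hydrogen bond and the arene to lower the saddle point, and it reasoned that counting from a pre-bound minimum left the barrier modest. For the end, it weighed the gain in donation from the amide nitrogen against the lost metal hydride bond and carbonyl pi bond, and it judged the sum mildly uphill. It placed the saddle point slightly early to central, with C3-H5 still long and Ru5-H5 stretched only modestly.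

OrbMol v2 aims to copy ωB97M-V/def2-TZVPD; a small network trained at this level on like steps corrected its electronic energies. Zero-point energy is left out of the electronic energies, while a hydrogen moves in this step. Gas-phase electronic energy is meant, measured from the starting form. The path passes through a saddle point 23.4 kcal/mol above the start. The start is one located arrangement of the partners, in one conformer, which need not be the lowest. The second minimum sits 11.9 kcal/mol above the first. The end then faces a barrier that comes to 11.5 kcal/mol for the way back. On the barrier the forecaster said 8.0 kcal/mol, which is 15.4 kcal/mol too low. The guess of 4.0 kcal/mol for end minus start lay 7.9 kcal/mol too low.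

How far has the hydride travelled at the transition state? The hydride still bridges metal and carbon at the saddle point, nearer to carbon, while the proton is on the move. At the saddle point C3-H5 stands at 1.25 Å, and Ru5-H5 is 1.89 Å at the transition state. On C3-H5 at the saddle point the forecaster named 1.55 Å, which is 0.30 Å too long. On Ru5-H5 in the transition structure the forecaster offered 1.73 Å, which is 0.16 Å too short. And the proton? N1-H1 measures 1.17 Å at the saddle point, and O4-H1 is 1.32 Å in the transition state. The angle Ru5-H5-C3 is 152° at the saddle, and the angle N1-H1-O4 measures 167° in the transition state. O4-C3 is 1.32 Å at the saddle, and Ru5-N1 comes to 2.09 Å at the saddle. In the arrangement computed, the aromatic ring on C3 faces the ring ligand of Ru5. No bond lengths are given for the start and the end, as too few were checked. A stop on the way, at an ion pair in which only the hydride has moved, is not ruled out by this method, and it would mean a second saddle point. The earlier and later steps of the cycle were left out.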